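Take the bonds that have to be made and broken in `O=C[C:1]([CH:9]=[CH2:4])=[CH2:7].C[C:8](c1ccccc1)=[S:6]>>C[C@:8]1(c2ccccc2)[CH2:7][C:1](C=O)=[CH:9][CH2:4][S:6]1`: which are they? The step drawn here, read from left to right, is a hetero-Diels-Alder reaction of a diene with a thiocarbonyl compound. Two bonds form, C7-C8 and C4-S6. What has to break? No pair of atoms comes apart here: C8-S6 drops to a single bond, C7-C1 drops to a single bond, and C9-C4 drops to a single bond, while C1-C9 rises to a double bond. Now look at what the reacting atoms carry. In the diene, the four-carbon chain runs C7, C1, C9, C4, with a double bond at each end of it. C7 and C4 are methylene ends, each with two hydrogens, C9 has one hydrogen, and C1 bears the formyl group. What is the partner? It is a thioketone: C8 bears a methyl group and a phenyl ring, and its double bond goes to S6, a sulfur with nothing else attached. What do you get? The product `C[C@:8]1(c2ccccc2)[CH2:7][C:1](C=O)=[CH:9][CH2:4][S:6]1` has a new six-membered ring holding one sulfur and five carbons. C8 now bears four different groups, S6, C7, the methyl group and the phenyl ring, and the product is drawn with one configuration at that centre. Counted from the separated molecules: electronic energies, gas phase, geometries from B3LYP-D3(BJ)/def2-SVP throughout. This step's numbers are for its exo transition state. This step's barrier reads 17.1 kcal/mol at B3LYP/def2-SVP and 5.1 kcal/mol at B3LYP-D3(BJ)/def2-SVP, a move by -12.0 kcal/mol. That move has a median of -12.4 kcal/mol in its class (148 steps computed alike) and runs from -14.7 kcal/mol to -9.6 kcal/mol in eight of ten: this step lies inside that span. The class's median added to the barrier at B3LYP/def2-SVP estimates the barrier at B3LYP-D3(BJ)/def2-SVP for a next step computed alike, 2.8 kcal/mol being the allowance: it held in eight of ten or more of these steps. The bare distance between this step's two barriers is 12.0 kcal/mol; after the median is added the sum, 4.7 kcal/mol, stands 0.4 kcal/mol away, within the allowance. This step is itself among the 148 steps counted.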